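We begin with what the drawing gives us, and we take the methyl member: `O=C(C(F)(F)F)[CH:10]=[CH2:5].C[C:4](=[O:3])[O:2][OH:6]>>O=C(C(F)(F)F)[C@H:10]1[CH2:5][O:6]1.C[C:4]([OH:3])=[O:2]`. On the left stand the two ends of a double bond. C5 is a bare methylene end, and C10 carries a ketone carbonyl with a trifluoromethyl group of its own. In the other molecule, O6 is the outer peroxide oxygen with H6 on it. O2 links O6 to C4, and C4 also carries the carbonyl oxygen O3 and a methyl group. Let us count what must change. Three bonds form: C5-O6, C10-O6 and H6-O3. Two break: O6-H6 and O6-O2.

Now the one change we make. In the second member the partner is `[O:3]=[C:4]([O:2][OH:6])C(F)(F)F`, with a trifluoromethyl group in place of the methyl group on C4. Everything else on the board stays as it was. The varied group sits on C4, and C4 holds neither a forming nor a breaking bond, though its neighbours O2 and O3 each do.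

The forecaster reasoned that O6 would be handed over as an electrophile, with electron density flowing from the alkene into the antibonding orbital of O6-O2. The forecaster expected the trifluoromethyl group on C4 to pull density from the peroxide and make O6 more electrophilic. It reasoned that the O6-O2 bond would weaken and that the carboxylate fragment would be stabilised as H6 moved to O3. The forecaster concluded that the trifluoromethyl member would have the lower barrier and guessed a figure for the gap.

What follows is electronic energy at ωB97M-V/def2-TZVP on geometries from B3LYP-D3(BJ)/def2-SVP in the gas phase wherever nothing else is named, with each barrier counted from the separated molecules. The blind forecast that the trifluoromethyl member would have the lower barrier holds: the barrier in electronic energy above the separated molecules at ωB97M-V/def2-TZVP//B3LYP-D3(BJ)/def2-SVP in the gas phase for the methyl member, 29.3 kcal/mol, is higher than that for the trifluoromethyl member, 25.3 kcal/mol. On the size of the gap, the blind forecast of 3.0 kcal/mol for the gap by which the trifluoromethyl member would lie below the other, both barriers taken in electronic energy above the separated molecules at ωB97M-V/def2-TZVP//B3LYP-D3(BJ)/def2-SVP in the gas phase, came out 1.0 kcal/mol too small, which counts as a hit. The separation of the two barriers is the number we carry forward: the barrier in electronic energy above the separated molecules at ωB97M-V/def2-TZVP//B3LYP-D3(BJ)/def2-SVP in the gas phase of the methyl member lies 4.0 kcal/mol above that of the trifluoromethyl member.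

Let us go through the two transition states bond by bond. Bond orders are Wiberg bond orders in the IAO basis, at B3LYP-D3(BJ)/def2-SVP. C4 is bonded to O3, and the bond to look at next is the one that O3 receives. H6-O3 at the transition state of the trifluoromethyl member, 1.71 Å, is longer than that bond at the transition state of the methyl member, 1.61 Å. H6 also has to leave O6, and for that bond the share of its change in bond order that O6-H6 has made at the transition state of the trifluoromethyl member, 4%, is smaller than that at the transition state of the methyl member, 12%. The two members are about the same in the C10-O6 distance, the O6-H6 distance, the O6-O2 distance, the share of its change in bond order that C10-O6 has made, the share of its change in bond order that H6-O3 has made and the share of its change in bond order that O6-O2 has made, all at the transition state.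

Now each member by itself. At the transition state of the methyl member, C5-O6 is further along than C10-O6, and at the transition state of the methyl member, O6-O2 is further along than H6-O3. At the transition state of the trifluoromethyl member, C5-O6 is further along than C10-O6, and at the transition state of the trifluoromethyl member, C5-O6 and O6-O2 are about equally far along. Where on the path do we stand? The transition state is early in both members. And where does the step end? The reaction energy in electronic energy between the separate, relaxed molecules of the two sides at ωB97M-V/def2-TZVP//B3LYP-D3(BJ)/def2-SVP in the gas phase for the methyl member, -44.9 kcal/mol, is higher than that for the trifluoromethyl member, -48.4 kcal/mol.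

We still have one bond to look at on its own, the one from the methylene end to O6. C5-O6 at the transition state of the trifluoromethyl member, 1.86 Å, is longer than that bond at the transition state of the methyl member, 1.79 Å. In terms of bond order, the share of its change in bond order that C5-O6 has made at the transition state of the methyl member, 52%, is larger than that at the transition state of the trifluoromethyl member, 45%. And the C5-O6 distance, how does it go with the barrier in this pair?

In this pair the lower barrier in electronic energy above the separated molecules at ωB97M-V/def2-TZVP//B3LYP-D3(BJ)/def2-SVP in the gas phase goes with the longer C5-O6 distance at the transition state.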